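`C[C:5]1(O)[C:1](=O)[O:9][C:2]1(C)C`

The labels C5, C1, C2 and O9 mark the atoms whose bonds have to be broken and made in `C[C:5]1(O)[C:1](=O)[O:9][C:2]1(C)C>>C[C:5](O)=[C:2](C)C.O=[C:1]=[O:9]`. The class of this step gathers steps that start from one molecule, drawn from two public data sets and recomputed alike, in each of which, as here, a carbon-carbon bond breaks, a carbon-oxygen bond breaks, a carbon-carbon single bond becomes a double bond and a carbon-oxygen single bond becomes a double bond. For the class it counts which bonds change and which of them share an atom, nothing else in the molecule; no member has more than 9 non-hydrogen atoms. The reactant is a beta-lactone: a four-membered ring of C5, C1, O9 and C2, closed through its ester group. C1 is the carbonyl carbon of that ester, double-bonded to an oxygen outside the ring and singly bonded to the ring oxygen O9. O9 links C1 to C2, which carries two methyl groups and no hydrogen. C5 is joined to C1 and to C2 and carries one methyl group and one hydroxyl group, again with no hydrogen. C5 and C2 are neighbours in the ring, joined by a single bond as drawn. Two bonds on opposite edges of the ring are lost: C5-C1 breaks and C2-O9 breaks. On the other two edges, C5-C2 rises to a double bond and C1-O9 rises to a double bond. One product is carbon dioxide, with C1 as its central carbon and O9 as one of its two double-bonded oxygens. The other is an enol, in which the new double bond joins C5, bearing the hydroxyl and a methyl group, to C2, bearing two methyl groups. Gas phase, electronic energies, barriers from the minimum at the reactant end of the path; the geometries come from B3LYP-D3(BJ)/def2-SVP. This step's barrier reads 35.2 kcal/mol at M06-2X/def2-TZVP and 34.4 kcal/mol at ωB97M-V/def2-TZVP, a move by -0.8 kcal/mol. The 99 steps of its class computed alike show -0.9 kcal/mol in the median for that change, eight of ten between -1.5 kcal/mol and +0.7 kcal/mol: this step lies inside that span. The class's median move, -0.9 kcal/mol, is smaller than the allowance, so it is the allowance that counts; the barrier at ωB97M-V/def2-TZVP of a next step computed alike is estimated by its barrier at M06-2X/def2-TZVP with the class's median added, give or take 1.6 kcal/mol: in the class itself that held for eight of ten or more of the steps. If nothing is added, this step's barrier at M06-2X/def2-TZVP is 0.8 kcal/mol off the one at ωB97M-V/def2-TZVP; once the median is added the distance is 0.1 kcal/mol (the sum: 34.3 kcal/mol): within the allowance. This step belongs to the 99 steps counted.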